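`CC[C:4]#[N+:6][O-:5].Fc1ccc([CH:3]=[O:2])cc1`

Take the ring of five atoms in which the bonds change at the transition state: C4, N6, O5, C3 and O2, in the step `CC[C:4]#[N+:6][O-:5].Fc1ccc([CH:3]=[O:2])cc1>>CC[C:4]1=[N:6][O:5][C@@H:3](c2ccc(F)cc2)[O:2]1`. What do you see on the left? C4 carries the ethyl group and is triply bonded to N6, which carries the positive formal charge, while O5 carries the negative one. C3 and O2 are the carbonyl group on the fluorophenyl ring. On the right, two bonds have formed, C4-O2 and O5-C3, while O2-C3 drops to a single bond and C4-N6 to a double bond. The step drawn here, read from left to right, is a 1,3-dipolar cycloaddition of a nitrile oxide to a carbonyl group.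

How high is the climb to that transition state? And is there one answer, or several? You need a convention: energies are given in electronic energy at ωB97M-V/def2-TZVP//B3LYP-D3(BJ)/def2-SVP in the gas phase and a barrier is counted from the separated molecules, unless something else is named.

Begin with the bare electronic energy, where the calculation finds an 11.0 kcal/mol barrier at ωB97M-V/def2-TZVP//B3LYP-D3(BJ)/def2-SVP in the gas phase, in electronic energy, above the separated molecules. Take in zero-point energy and you have an 11.8 kcal/mol barrier at ωB97M-V/def2-TZVP//B3LYP-D3(BJ)/def2-SVP in the gas phase, in electronic energy with zero-point energy, above the separated molecules. Enthalpy brings you to an 11.3 kcal/mol barrier at ωB97M-V/def2-TZVP//B3LYP-D3(BJ)/def2-SVP in the gas phase, in enthalpy, above the separated molecules. And free energy? There you reach a 24.3 kcal/mol barrier at ωB97M-V/def2-TZVP//B3LYP-D3(BJ)/def2-SVP in the gas phase, in free energy (harmonic, 1 atm), above the separated molecules.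

What about the soft vibrations? The treatment after Grimme places the entropy of each vibration between that of a harmonic oscillator and that of a free rotor, the softer the vibration the closer to the rotor, while zero-point energy and enthalpy stay harmonic. With that treatment you arrive at a 25.4 kcal/mol barrier at ωB97M-V/def2-TZVP//B3LYP-D3(BJ)/def2-SVP in the gas phase, in free energy (low modes after Grimme, 1 atm), above the separated molecules. Now change the standard state. The harmonic treatment then gives a 22.4 kcal/mol barrier at ωB97M-V/def2-TZVP//B3LYP-D3(BJ)/def2-SVP in the gas phase, in free energy (harmonic, 1 M), above the separated molecules. The treatment after Grimme gives a 23.5 kcal/mol barrier at ωB97M-V/def2-TZVP//B3LYP-D3(BJ)/def2-SVP in the gas phase, in free energy (low modes after Grimme, 1 M), above the separated molecules.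

Where does the count begin? Move your zero to the other starting point and the calculation has an 18.0 kcal/mol barrier at ωB97M-V/def2-TZVP//B3LYP-D3(BJ)/def2-SVP in the gas phase, in electronic energy, above the complex of the two partners. The harmonic free energy from this zero comes to a 20.1 kcal/mol barrier at ωB97M-V/def2-TZVP//B3LYP-D3(BJ)/def2-SVP in the gas phase, in free energy (harmonic, 1 atm), above the complex of the two partners. How far apart do the two zeros lie? Counted from the complex of the two partners the barrier in electronic energy at B3LYP-D3(BJ)/def2-SVP in the gas phase is 8.9 kcal/mol higher than counted from the separated molecules. The depth of the complex is no sharp number here: in a double-zeta basis close partners borrow each other's basis functions, and that lowers both the complex and the transition state by a few kcal/mol against the separated molecules.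

And where does the step lead? The path has a reaction energy of -20.6 kcal/mol at B3LYP-D3(BJ)/def2-SVP in the gas phase, in electronic energy, between the minima at the two ends of the path. The same path has a reaction energy of -30.8 kcal/mol at ωB97M-V/def2-TZVP//B3LYP-D3(BJ)/def2-SVP in the gas phase, in electronic energy, between the minima at the two ends of the path.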